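Look at the two molecules as drawn. The alkene `C1CC([CH:9]=[CH2:6])C1` has a double bond between C9 and C6. C9 bears one hydrogen and a cyclobutyl ring, and C6 is a plain methylene end. The peracid `C[C:3](=[O:5])[O:4][OH:10]` carries an acetyl group: C3 holds a methyl group, the carbonyl oxygen O5 and the peroxide oxygen O4, which is bonded to O10, and O10 bears H10.

Which bonds must change? C6-O10 and C9-O10 form, and that closes the three-membered ring of `C1CC([C@H:9]2[CH2:6][O:10]2)C1`. O10-O4 breaks. O10-H10 breaks and H10-O5 forms, which leaves `CC(=O)O`.

What would you say about the barrier from the structures alone? The forecaster reasoned that the cyclobutyl group should act as an ordinary alkyl donor on the double bond. It reasoned that one such group should help the attack beyond bare ethylene, though a second alkyl group would help further. The four-membered ring was expected to stay a spectator. The forecaster thought that a peracid with only a methyl group would be an ordinary oxygen donor, and it expected a barrier typical of a monosubstituted alkene. For the reaction energy, the forecaster argued that trading a weak peroxide bond and a pi bond for two carbon-oxygen bonds should release much energy, and that the small ring would take back only part of it.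

Now the convention: barriers are counted from the separated molecules; unless something else is named they are given in electronic energy, in the gas phase, at ωB97M-V/def2-TZVP//B3LYP-D3(BJ)/def2-SVP. For this saddle point the calculation finds a barrier in electronic energy above the separated molecules at ωB97M-V/def2-TZVP//B3LYP-D3(BJ)/def2-SVP in the gas phase that comes to 22.3 kcal/mol. On that height, the blind forecast of 16.0 kcal/mol for the barrier in electronic energy above the separated molecules at ωB97M-V/def2-TZVP//B3LYP-D3(BJ)/def2-SVP in the gas phase was 6.3 kcal/mol too low. The blind forecast of -50.0 kcal/mol for the reaction energy in electronic energy between the separate, relaxed molecules of the two sides at ωB97M-V/def2-TZVP//B3LYP-D3(BJ)/def2-SVP in the gas phase was 0.5 kcal/mol too high, which counts as a hit.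

Is that the only number you can call the barrier? Walk through the kinds of energy. With the vibrational ground level included, going from electronic energy to electronic energy with zero-point energy at B3LYP-D3(BJ)/def2-SVP in the gas phase moves the barrier, counted from the separated molecules, by 0.1 kcal/mol, which counts as about the same. Next, going from electronic energy to enthalpy at B3LYP-D3(BJ)/def2-SVP in the gas phase moves the barrier, counted from the separated molecules, by 0.1 kcal/mol, which counts as about the same.

The free energy of activation is the free energy of the saddle point minus that of the reactants, the quantity that enters the rate constant in transition state theory. Here the computed result is a barrier in free energy (harmonic, 1 atm) above the separated molecules at ωB97M-V/def2-TZVP//B3LYP-D3(BJ)/def2-SVP in the gas phase that comes to 33.3 kcal/mol. What does the treatment of the low modes do? You then get a barrier in free energy (low modes after Grimme, 1 atm) above the separated molecules at ωB97M-V/def2-TZVP//B3LYP-D3(BJ)/def2-SVP in the gas phase that comes to 34.7 kcal/mol. And the standard state? The harmonic treatment gives a barrier in free energy (harmonic, 1 M) above the separated molecules at ωB97M-V/def2-TZVP//B3LYP-D3(BJ)/def2-SVP in the gas phase that comes to 31.4 kcal/mol, and with both changes applied the same saddle point has a barrier in free energy (low modes after Grimme, 1 M) above the separated molecules at ωB97M-V/def2-TZVP//B3LYP-D3(BJ)/def2-SVP in the gas phase that comes to 32.8 kcal/mol.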